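Student: When this boron compound with a triple bond meets an aldehyde, which bonds change, and how does the reaction get from one side to the other?

Tutor: Two bonds have to be made and one broken in `CO[B:4](OC)[C:2](C)(C)[C:5]#[CH:8].FC[CH:3]=[O:7]>>CO[B:4](OC)[O:7][C@H:3](CF)[CH:8]=[C:5]=[C:2](C)C`: C8-C3 forms, B4-O7 forms, and C2-B4 breaks. The step drawn here, read from left to right, is a propargylboration of an aldehyde, in which the far end of the triple bond takes the carbonyl carbon over a ring of six.

Take the partners one at a time. In `CO[B:4](OC)[C:2](C)(C)[C:5]#[CH:8]` the boron B4 carries two methoxy groups and is bonded to C2. C2 also carries two methyl groups and C5, and C5 is triple-bonded to C8, the terminal carbon, which holds a hydrogen. In `FC[CH:3]=[O:7]` the carbonyl carbon C3 carries a hydrogen and a fluoromethyl group, and O7 is its double-bonded oxygen. On the right, `CO[B:4](OC)[O:7][C@H:3](CF)[CH:8]=[C:5]=[C:2](C)C` has O7 on boron, C3 joined to C8, and the chain C8, C5, C2 linked by two double bonds. The drawing shows other changes too: C5-C2 rises to a double bond, C8-C5 goes from triple to double, and O7-C3 drops to a single bond. Going round from boron, B4, O7, C3, C8, C5 and C2 are the six atoms of that ring.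

That leaves the path itself open. For the energies, unless something else is named, barriers are counted from the complex of the two partners and given in electronic energy, in the gas phase, at B3LYP-D3(BJ)/def2-SVP. For the bonds, by bond order is meant the Wiberg bond order in the IAO basis, by charge the IAO charge.

Look at B4 and O7, and keep C8, C3 and C2 in view. Once 3% of the stretch of the path in which the bonds change lies behind, the electronic energy at B3LYP-D3(BJ)/def2-SVP in the gas phase has come to 4.4 kcal/mol above the complex of the two partners; C8-C3 measures 2.87 Å (bond order 0.03), B4-O7 measures 2.19 Å (0.17), C2-B4 measures 1.63 Å (0.86).

Where does the transition state lie? The transition state lies at 46% of the stretch of the path in which the bonds change.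

How high is it? The transition state has an 8.8 kcal/mol barrier above the complex of the two partners, in electronic energy at B3LYP-D3(BJ)/def2-SVP in the gas phase. Beside that stands a 12.0 kcal/mol barrier above the complex of the two partners, in electronic energy at ωB97M-V/def2-TZVP//B3LYP-D3(BJ)/def2-SVP in the gas phase.

How far have the three bonds come at that transition state? At the transition state the three forming and breaking bonds stand, on average, at 32% of their change in bond order; under 40% counts as early and over 60% as late, so it is early; the per cent of the stretch measures something else, the place on the way.

Of the two new bonds, which has come further there? At the transition state, B4-O7 is further along than C8-C3.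

How does C2-B4 stand beside B4-O7 at the same place? At the transition state, C2-B4 is less advanced than B4-O7.

Do B4-O7 and C2-B4 change together, or one after the other? Along the path B4-O7 changes before C2-B4.

At what point of the stretch does each of those two reach the midpoint of its change? B4-O7 reaches half of its change at 40% of the stretch of the path in which the bonds change, and C2-B4 reaches half of its change at 68% of that stretch.

The path runs in two stages through a single transition state, with no minimum between them.

Now return to the ring atoms: look at C8-C3, then at B4-O7 and C2-B4. Once 76% of the stretch of the path in which the bonds change lies behind, the electronic energy at B3LYP-D3(BJ)/def2-SVP in the gas phase has come to 6.1 kcal/mol below the complex of the two partners; C8-C3 measures 1.82 Å (bond order 0.71), B4-O7 measures 1.45 Å (0.91), C2-B4 measures 2.00 Å (0.33).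

The point at 76% of that stretch is not the path's end: its energy stands 45.1 kcal/mol above the minimum at the product end of the path. The step as a whole has a -51.2 kcal/mol reaction energy between the minima at the two ends of the path, in electronic energy at B3LYP-D3(BJ)/def2-SVP in the gas phase.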